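In `C[C@@H](C1OCCO1)[CH:8]=[O+:7][BH-:4](C)C>>C[C@@H](C1OCCO1)[CH2:8][O:7][B:4](C)C`, the bond to be made is H4-C8 and the bond to be broken is B4-H4.

As drawn, from left to right, this step is a hydride shift from boron to carbon in the Lewis adduct of a borane and a carbonyl compound.

What is the molecule on the left? Boron B4 carries two methyl groups and H4, and it is bound to O7. O7 is joined by a double bond to C8, with a formal positive charge on O7 and a formal negative charge on B4.

What sits on C8? C8 bears one hydrogen and a carbon that is a stereocentre as drawn. That carbon holds a hydrogen, a methyl group and a ring. The ring is five-membered, with two oxygen atoms and three carbon atoms, and its carbon between the two oxygens is the one attached to the stereocentre.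

What is the molecule on the right? It is drawn without formal charges. B4 has three neighbours and no hydrogen. C8-O7 drops to a single bond. C8 bears two hydrogens, the former H4 among them, and stands as a methylene group between O7 and the stereocentre.

The two levels differ in how the energy is computed, not in the structures: the geometries are those of B3LYP-D3(BJ)/def2-SVP; a reaction energy is the difference between the reactant and the product, each at its lowest located minimum; electronic energies in the gas phase are used throughout.

This step's reaction energy reads -45.6 kcal/mol at B3LYP-D3(BJ)/def2-SVP and -43.7 kcal/mol at B3LYP-D3(BJ)/def2-TZVP: the reaction energy shifts by +1.9 kcal/mol.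

Within the class, over 253 counted steps, the same change of level shifts the reaction energy by +1.1 kcal/mol in the median, by +0.3 kcal/mol to +1.5 kcal/mol in eight of ten; this step is among those counted and lies over that span.

Given a further step of the class, its reaction energy at B3LYP-D3(BJ)/def2-SVP plus 1.1 kcal/mol stands for the one at B3LYP-D3(BJ)/def2-TZVP; 0.8 kcal/mol is the margin, as far as that span reaches from the median; it is the shift's spread that the margin measures: how near either level comes to the true value is another matter.

This step by the rule: -45.6 kcal/mol plus 1.1 kcal/mol comes to -44.5 kcal/mol; the calculation at B3LYP-D3(BJ)/def2-TZVP has -43.7 kcal/mol; the two values lie 0.8 kcal/mol apart, inside the margin; a step beyond the span's end nearer the median can still lie inside the margin, which is the span's longer side.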